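In `C[c:1]1[n:11][n:10][cH:3][n:5][n:9]1` a methyl group sits on C1 and a hydrogen on C3, and in `COC[CH:8]=[CH2:6]` a methoxymethyl group sits on C8, while C6 is a methylene end. The product side holds the single molecule `COC[C@H:8]1[C@H:3]2[N:10]=[N:11][C@:1](C)([N:9]=[N:5]2)[CH2:6]1`. The step drawn here, read from left to right, is a Diels-Alder reaction of an azine with an alkene. The first reactant is a methyltetrazine, a six-membered ring of four nitrogen atoms and two carbon atoms. Its ring runs C1, N11, N10, C3, N5, N9. The second reactant is a terminal alkene with an ether oxygen in its side chain. The product is a bicycle with C1 and C3 as bridgeheads, linked by three bridges of two atoms each: N11 and N10, N9 and N5, C6 and C8. Two new single bonds stand on the product side, C1-C6 and C3-C8, joining the alkene carbons to the ring carbons. C6-C8 drops to a single bond. C1-N9, N5-C3, C1-N11 and N10-C3 each drop to a single bond. N9-N5 rises to a double bond, and N11-N10 rises to a double bond. No bond between two atoms is gone from the product side. One set of geometries, optimised at B3LYP-D3(BJ)/def2-SVP, serves both levels; each reaction energy is taken between the separate, relaxed molecules of the two sides; all energies are electronic energies in the gas phase. At B3LYP/def2-SVP this step's reaction energy is -16.4 kcal/mol; at B3LYP-D3(BJ)/def2-SVP it is -25.0 kcal/mol: the reaction energy shifts by -8.6 kcal/mol. Within the class, over 586 counted steps, the same change of level shifts the reaction energy by -10.4 kcal/mol in the median, by -12.3 kcal/mol to -8.6 kcal/mol in eight of ten; this step, one of those counted, lies at the upper end of that span. As to a further step of the class, its reaction energy at B3LYP/def2-SVP less 10.4 kcal/mol stands for the one at B3LYP-D3(BJ)/def2-SVP, allowing 1.9 kcal/mol, that span's farthest reach from its median; what the margin covers is the shift's spread among the counted steps, not the error of either level. Worked on this step, -16.4 kcal/mol less 10.4 kcal/mol makes -26.8 kcal/mol, against -25.0 kcal/mol at B3LYP-D3(BJ)/def2-SVP, 1.8 kcal/mol away, inside the margin.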